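I start with what sits on and next to the reacting atoms in this drawing: `COC(=O)[C:2]1=[CH:5][C@@H:9]2[C:10](=O)[O:6][C@H:3]1[C:8](CO)=[CH:1]2>>COC(=O)[c:2]1[cH:5][cH:9][cH:1][c:8](CO)[cH:3]1.O=[C:10]=[O:6]`. As drawn, from left to right, this step is a retro-Diels-Alder loss of carbon dioxide from the bicyclic adduct of a 2-pyrone and an alkyne. The reactant has two bridgehead carbons, C3 and C9, each with one hydrogen. A lactone bridge spans them: C9 carries the carbonyl carbon C10, and C3 carries the ring oxygen O6, which is bonded to C10. Two alkene bridges join the same two bridgehead carbons. In one of them, C3 is bonded to C2, which bears the methyl ester group, and C2 is double-bonded to C5, which bears a hydrogen. In the other, C3 is bonded to C8, which bears the hydroxymethyl group, and C8 is double-bonded to C1, which bears a hydrogen and is bonded to C9. Both substituents stand next to C3, the carbon that holds the oxygen, while the alkene neighbours of C9 carry hydrogen. Two bonds break: C9-C10 and C3-O6. The lactone bridge leaves as carbon dioxide, and O6-C10 gains double-bond character. The six carbons left behind make a new benzene ring: C9-C5, C9-C1, C2-C3 and C3-C8 gain double-bond character, and C5-C2 and C1-C8, drawn double in the reactant, become bonds of that ring. C9 and C3 now each bear one hydrogen and no bridge, and C3 stands between C2 and C8, with the ester and hydroxymethyl groups meta to each other. The geometries come from B3LYP-D3(BJ)/def2-SVP; the barriers, electronic energies in the gas phase, count from the reactant at its lowest located minimum. 15.1 kcal/mol at B3LYP-D3(BJ)/def2-SVP, 19.5 kcal/mol at ωB97M-V/def2-TZVP: this step's barrier moves by +4.4 kcal/mol between the two. Among the 357 steps of its class computed alike the median move is +4.8 kcal/mol; between +4.3 kcal/mol and +5.3 kcal/mol lie eight of ten: this step lies inside that span. For a next step computed alike expect the barrier at ωB97M-V/def2-TZVP within 0.5 kcal/mol of its barrier at B3LYP-D3(BJ)/def2-SVP plus the class's median: of the steps counted, eight of ten or more bear that out. This step's own barriers, 15.1 kcal/mol at B3LYP-D3(BJ)/def2-SVP and 19.5 kcal/mol at ωB97M-V/def2-TZVP, differ by 4.4 kcal/mol; adding the median gives 19.9 kcal/mol and leaves 0.4 kcal/mol: within the allowance. This step belongs to the 357 steps counted.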